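In `[BH3-:6][NH3+:5].c1cc([N:2]=[CH2:3])co1>>[BH2:6][NH2:5].c1cc([NH:2][CH3:3])co1`, H5-N2 and H6-C3 form, while H5-N5 and B6-H6 break. The step drawn here, read from left to right, is a transfer of two hydrogens from an amine borane to an imine. The amine borane `[BH3-:6][NH3+:5]` has B6 joined to N5, with three hydrogens on each atom, a formal negative charge on B6 and a formal positive charge on N5. The imine `[CH2:3]=[N:2]c1ccoc1` is a furan that carries N2 on a ring carbon, and N2 is double-bonded to C3, a methylene end. The new bond H5-N2 puts a hydrogen on N2, and H5-N5 is lost from the nitrogen of the amine borane. The new bond H6-C3 puts a hydrogen on C3, and B6-H6 is lost from boron. C3-N2 drops to a single bond. On the product side, `[CH3:3][NH:2]c1ccoc1` is a secondary amine: N2 carries the former H5, and C3 has become a methyl group holding the former H6. Its partner `[BH2:6][NH2:5]` has two hydrogens on B6 and two on N5, and neither atom bears a formal charge.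

A single level serves throughout, B3LYP-D3(BJ)/def2-SVP in the gas phase, for geometries and harmonic frequencies too; a reaction energy here is the product side's energy less the reactant side's, taken between the separate, relaxed molecules of the two sides; in this class two molecules become two others. In electronic energy the reaction energy is -34.0 kcal/mol, with zero-point energy -32.6 kcal/mol: this step's correction comes to +1.4 kcal/mol. The correction is a change in zero-point energy, the energy that every vibration keeps even at absolute zero: the product side's less the reactant side's. Leaving the class aside and counting all 2,071 computed steps in which two molecules become two others, none larger than 23 non-hydrogen atoms, +1.2 kcal/mol is the median correction, and from -0.2 kcal/mol to +1.8 kcal/mol lie four in five; for a step whose class is not counted, that gives: electronic reaction energy plus 1.2 kcal/mol, margin 1.4 kcal/mol. A step run backwards has the opposite correction, though, so that estimate holds only for steps like those counted. Among 127 counted steps of this class the median correction is +1.7 kcal/mol; +1.3 kcal/mol to +2.1 kcal/mol holds four in five; the step told here stands inside that range. The class's rule gives a further step's reaction energy with zero-point energy as its electronic reaction energy plus 1.7 kcal/mol, give or take 0.4 kcal/mol (how far that range reaches from its median); what the margin covers is the correction's spread, not the error of a reaction energy. Here the rule by the count of molecules yields -32.8 kcal/mol and the calculation -32.6 kcal/mol: a gap of 0.2 kcal/mol, inside that rule's margin of 1.4 kcal/mol. The class's rule yields -34.0 kcal/mol plus 1.7 kcal/mol, that is -32.3 kcal/mol, and leaves 0.3 kcal/mol to the computed -32.6 kcal/mol: inside the class's margin of 0.4 kcal/mol; here the coarser rule comes nearer.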